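Which groups sit on the reacting atoms, as drawn? One partner is the diene `[CH2:6]=[CH:9][CH:3]=[CH2:7]`, a chain of four carbons with the ends C6 and C7. The other is the aldehyde `[O:4]=[CH:2]C1CC1`, whose carbonyl carbon C2 carries a cyclopropyl ring and whose oxygen O4 is the second reacting atom of that partner. C6-C2 forms, C7-O4 forms, and the reacting atoms make a ring of six atoms in the endo transition state. In the hydrogen member C7 is a plain methylene end. In the chloro member, with the diene `[CH2:6]=[CH:9]/[CH:3]=[CH:7]/Cl`, C7 bears a chlorine. That group sits directly on an atom that gains a bond, and nothing else differs between the two reactions.

What should a chlorine there do to the barrier? The forecaster reasoned that it would pull electron density out of the diene. It expected a poorer electron source at the very carbon that must bind the oxygen. It judged that the weak lone-pair donation of the chlorine would give little back. The forecaster expected the hydrogen member to have the lower barrier. It also guessed a size for the gap.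

The level is ωB97M-V/def2-TZVP//B3LYP-D3(BJ)/def2-SVP in the gas phase and the energies are given in electronic energy, unless something else is named; a barrier is counted from the separated molecules. The blind forecast that the hydrogen member would have the lower barrier does not hold: the barrier in electronic energy above the separated molecules at ωB97M-V/def2-TZVP//B3LYP-D3(BJ)/def2-SVP in the gas phase for the chloro member, 27.7 kcal/mol, is lower than that for the hydrogen member, 29.0 kcal/mol. From the hydrogen member to the chloro member, the barrier in electronic energy above the separated molecules at ωB97M-V/def2-TZVP//B3LYP-D3(BJ)/def2-SVP in the gas phase of the chloro member lies 1.3 kcal/mol below that of the hydrogen member. On the size of that gap, the blind forecast of 2.0 kcal/mol for the gap by which the hydrogen member would lie below the other, both barriers taken in electronic energy above the separated molecules at ωB97M-V/def2-TZVP//B3LYP-D3(BJ)/def2-SVP in the gas phase, came out 3.3 kcal/mol too large.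

What has to be known next is how each transition state is built. Bond orders are Wiberg bond orders in the IAO basis, at B3LYP-D3(BJ)/def2-SVP. The chlorine stands on C7. The bond to ask about is C7-O4. How far has it come in each member? The share of its change in bond order that C7-O4 has made at the transition state of the chloro member, 32%, is smaller than that at the transition state of the hydrogen member, 38%. What of C6-C2 and of the mean over both forming bonds? The two members are about the same in the mean share of their change in bond order that the two forming bonds have made and the share of its change in bond order that C6-C2 has made, all at the transition state. Inside the chloro member, how do the two forming bonds stand to each other? C6-C2 is further along than C7-O4 at the transition state of the chloro member. How evenly do the bonds change in each member? The synchronicity at the transition state of the chloro member, 0.77, is smaller than that at the transition state of the hydrogen member, 0.90. And where on the path does each saddle point sit? The transition state is central in both members.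

Where does each step end? The reaction energy in electronic energy between the separate, relaxed molecules of the two sides at ωB97M-V/def2-TZVP//B3LYP-D3(BJ)/def2-SVP in the gas phase for the hydrogen member, -24.1 kcal/mol, is higher than that for the chloro member, -27.5 kcal/mol. What remains when the barriers are taken at the level of the geometries? The barrier in electronic energy above the separated molecules at B3LYP-D3(BJ)/def2-SVP in the gas phase for the hydrogen member, 24.4 kcal/mol, and that for the chloro member, 23.8 kcal/mol, are about the same.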